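`CC1(C)[N:9]([CH3:7])[C@@H:1]1C`

I list the bonds before anything else. Channel 2 breaks C7-H7 and C1-H1, and H1-H7 forms. Channel 1 breaks C1-H1, and N9-H1 forms. Both begin at one reactant, `CC1(C)[N:9]([CH3:7])[C@@H:1]1C`.

I read the reactant. It holds a three-membered ring of N9, C1 and a carbon with two methyl groups. N9 bears the methyl carbon C7. C1 bears a methyl group and H1. C1-H1 breaks in both channels. What differs is the atom that receives H1.

Channel 2 written out: `CC1(C)[N:9]([CH3:7])[C@@H:1]1C>>CC1(C)[N+:9]([CH2-:7])=[C:1]1C.[H][H]`. H1 pairs with H7 from the methyl group on N9. The product side holds `[CH2-:7][N+:9]1=[C:1](C)C1(C)C` and `[H][H]`, optimised in one structure. The drawing puts a negative formal charge on C7 and a positive one on N9. C1-N9 rises to a double bond. At the saddle point the reacting atoms H1, C1, N9, C7 and H7 form a ring of five atoms.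

Channel 1 written out: `CC1(C)[N:9](C)[C@@H:1]1C>>CC1(C)[NH+:9](C)[C-:1]1C`. H1 goes from C1 to its ring neighbour N9. One molecule results, `C[C-:1]1[NH+:9](C)C1(C)C`. N9 is drawn positive, C1 negative. The three-membered ring stays as drawn.

My questions. How far has each bond changed at each saddle point? How evenly do the bonds change? How high is each barrier?

I fix what I am counting: the bond orders are of Wiberg's kind, in the IAO basis, at B3LYP-D3(BJ)/def2-SVP on the data set's geometries.

I take channel 2. On the new bond: H1-H7 has made 68% of its change in bond order at the transition state of channel 2. On the two breaking bonds: C7-H7 has made 73% of its change in bond order, and C1-H1 has made 71% of its change in bond order. I commit to the reading given by the calculation: H1-H7, C7-H7 and C1-H1 are about equally far along at the transition state of channel 2. As an average, the three forming and breaking bonds have made 71% of their change in bond order on average at the transition state of channel 2. On its position: the transition state of channel 2 is late.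

Now channel 1. Here N9-H1 has made 55% of its change in bond order at the transition state of channel 1, and C1-H1 has made 58% of its change in bond order. For the pair, the two forming and breaking bonds have made 57% of their change in bond order on average. On position, the transition state of channel 1 is central.

How evenly do the bonds change in each? The computed answer: the synchronicity at the transition state of channel 1, 0.98, and that at the transition state of channel 2, 0.98, are about the same.

Now I need energies, and a convention comes with them: the level is ωB97X-D3/def2-TZVP in the gas phase and the energies are given in electronic energy, unless something else is named; a barrier is counted from the reactant as the data set optimised it. The energies at ωB97X-D3/def2-TZVP are those of the data set of Grambow, Pattanaik and Green; the set checked for each saddle point that the motion of the imaginary mode fits the bonds that change and reports no path followed down from any of them; bond orders, charges and any energy named at B3LYP-D3(BJ)/def2-SVP are ours, on the data set's geometries.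

What does each product side come to? Side by side, the reaction energy in electronic energy at ωB97X-D3/def2-TZVP in the gas phase (between the two sides as the data set optimised them) on channel 2, 74.6 kcal/mol, is higher than that on channel 1, 51.5 kcal/mol.

Then the barriers, both counted from the common reactant. In the calculation, going from channel 1 to channel 2 raises the barrier in electronic energy at ωB97X-D3/def2-TZVP in the gas phase (above the reactant as the data set optimised it) by 8.9 kcal/mol, from 79.9 kcal/mol to 88.8 kcal/mol.

What may I say of the outcome? No winner is named among these channels: the data set holds further channels from this reactant that are not told here.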